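`Cl/[CH:4]=[CH:7]/[CH:2]=[CH2:6].N#C[C:8]#[CH:3]>>N#C[C:8]1=[CH:3][C@H:4](Cl)[CH:7]=[CH:2][CH2:6]1`

`CC/[CH:4]=[CH:7]/[CH:2]=[CH2:6].N#C[C:8]#[CH:3]>>CC[C@H:4]1[CH:7]=[CH:2][CH2:6][C:8](C#N)=[CH:3]1`

Read from left to right, both reactions drawn here are of one class: each is a Diels-Alder reaction with an alkyne as the dienophile.

The single change between the two structures is the group on C4: a chlorine atom in the chloro member, an ethyl group in the ethyl member. The diene of the chloro member is a chlorobutadiene and that of the ethyl member a hexadiene; in each, the chain of reacting carbons runs C4, C7, C2, C6, with double bonds drawn at C4-C7 and C2-C6 and a methylene end at C6. The partner in both is cyanoacetylene, with a triple bond at C8-C3, the cyano group on C8 and a hydrogen on C3. Two bonds form, C6-C8 and C4-C3, and no connection between atoms breaks. C6-C2 and C7-C4 each drop to a single bond, C8-C3 drops to a double bond, and C2-C7 rises to a double bond. The changed group sits directly on a reacting atom: C4 gains a bond to C3. Each product is a ring of six carbons, a cyclohexadiene closed through C8, C3, C4, C7, C2 and C6, with the cyano group on C8, the chlorine atom or the ethyl group on the stereocentre C4, and a methylene at C6.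

Each structure is the one optimised in the gas phase, with the solvent model added by a single-point calculation; a barrier means, for both members, the height above the separated molecules; which barrier is the lower is said only for gaps over 1.0 kcal/mol; the barriers are given in electronic energy, all of them at B3LYP-D3(BJ)/def2-SVP.

In the gas phase, the chloro member has a barrier of 13.9 kcal/mol and the ethyl member one of 13.4 kcal/mol; at 0.5 kcal/mol apart the two are too close to call.

For the chloro member the barrier in a conductor-like polarizable continuum model of acetonitrile is 13.9 kcal/mol, for the ethyl member it is 12.7 kcal/mol: the ethyl member has the lower barrier, by 1.2 kcal/mol.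

The change from the gas phase to the conductor-like model of acetonitrile moves the chloro member's barrier by 0.0 kcal/mol and the ethyl member's by -0.7 kcal/mol; taken as the ethyl member's barrier less the chloro member's, the gap is -0.5 kcal/mol in the gas phase and -1.2 kcal/mol in the conductor-like model of acetonitrile, a move of 0.7 kcal/mol.

Taking the counted pairs of the class together, 195 pairs of 214 reactions, 0.7 kcal/mol is the median size of a barrier's move and 0.5 kcal/mol that of a gap's; eight of ten gaps move by 0.9 kcal/mol or less; where the gap is called in the gas phase, in 122 pairs, the order holds in the conductor-like model of acetonitrile in 108, turns in none and is too close to call in 14; this pair is one of those counted.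

With a further pair of the class in view, the gap in the conductor-like model of acetonitrile is usually found within 0.9 kcal/mol of the gap in the gas phase; a single barrier moves further, though by less than twice as much: 0.7 kcal/mol in the median against 0.5 kcal/mol; how true the continuum model is lies outside these numbers.

Worked on this pair: a move of 0.7 kcal/mol, within the allowance of 0.9 kcal/mol; in the gas phase the two are too close to call; in the conductor-like model of acetonitrile the ethyl member has the lower barrier.

How often such an estimate holds was counted on some computed cases of the class; for further cases it may hold less often.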